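Look at what sits around the reacting atoms in `O=[N+]([O-])c1cccc(/[N:2]=[CH:5]/[CH:6]=[CH:4]\[CH3:3])c1>>O=[N+]([O-])c1cccc([NH:2]/[CH:5]=[CH:6]\[CH:4]=[CH2:3])c1`. N2 is an imine nitrogen. It carries a benzene ring with a nitro group meta to it, and its double bond goes to C5. From C5 the chain runs on through C6 and C4, with a carbon-carbon double bond between C6 and C4, and it ends in the methyl carbon C3, which holds H3.

As drawn, from left to right, this step is a [1,5] sigmatropic shift of hydrogen from a methyl group, cis to the imine carbon and facing the lone pair of nitrogen, to the nitrogen of a 1-azadiene, giving a dienamine.

On the drawing, H3-N2 forms and H3-C3 breaks. C5-N2 drops to a single bond and C4-C6 drops to a single bond, while C3-C4 rises to a double bond and C6-C5 rises to a double bond.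

What would this cost? From the structures one would expect a price for sharing H3 between a carbon and a nitrogen at long distances while the chain bends round into a ring. The forecaster reasoned that the nitrogen end should help a little, since a more electronegative atom should take the hydrogen with partial protonic character. It expected the nitroaryl group to make N2 less basic and to offset that help slightly.

The forecaster judged that an imine double bond should be preferred over a carbon-carbon double bond plus an amine. It expected the terminal alkene of the product to cost more than the internal one of the reactant. It thought the product's conjugated diene should pay some of this back through donation from the nitrogen lone pair. It assumed the meta nitro group could accept none of that donation directly. Overall the product should lie above the reactant.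

Energies are given in electronic energy at ωB97M-V/def2-TZVP//B3LYP-D3(BJ)/def2-SVP in the gas phase and a barrier is counted from the reactant at its lowest located minimum, unless something else is named. This step faces a barrier that comes to 31.3 kcal/mol in electronic energy above the reactant at its lowest located minimum at ωB97M-V/def2-TZVP//B3LYP-D3(BJ)/def2-SVP in the gas phase. On the height of that climb, the blind forecast of 36.0 kcal/mol for the barrier in electronic energy above the reactant at its lowest located minimum at ωB97M-V/def2-TZVP//B3LYP-D3(BJ)/def2-SVP in the gas phase lies 4.7 kcal/mol over the calculated value.

Another starting point is the minimum at the reactant end of the path. From it the step shows a barrier that comes to 29.2 kcal/mol in electronic energy above the minimum at the reactant end of the path at ωB97M-V/def2-TZVP//B3LYP-D3(BJ)/def2-SVP in the gas phase.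

Turning to the method, on the geometries optimised at B3LYP-D3(BJ)/def2-SVP, the saddle point's and those of the minima on both sides, the barrier in electronic energy above the reactant at its lowest located minimum in the gas phase comes to 26.8 kcal/mol at B3LYP-D3(BJ)/def2-SVP, 30.7 kcal/mol at M06-2X/def2-TZVP, 30.6 kcal/mol at ωB97X-D/6-311+G(d,p), 30.8 kcal/mol at ωB97X-D/def2-TZVP and 31.3 kcal/mol at ωB97M-V/def2-TZVP. Taking the geometry's own level as the base, from B3LYP-D3(BJ)/def2-SVP to M06-2X/def2-TZVP//B3LYP-D3(BJ)/def2-SVP the barrier, counted from the reactant at its lowest located minimum, rises by 3.9 kcal/mol; both barriers are in electronic energy in the gas phase. With the same base, from B3LYP-D3(BJ)/def2-SVP to ωB97X-D/6-311+G(d,p)//B3LYP-D3(BJ)/def2-SVP the barrier, counted from the reactant at its lowest located minimum, rises by 3.8 kcal/mol; both barriers are in electronic energy in the gas phase. Staying with that base once more, from B3LYP-D3(BJ)/def2-SVP to ωB97X-D/def2-TZVP//B3LYP-D3(BJ)/def2-SVP the barrier, counted from the reactant at its lowest located minimum, rises by 4.0 kcal/mol; both barriers are in electronic energy in the gas phase.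

The step closes with a reaction energy that comes to 3.0 kcal/mol in electronic energy between the reactant and the product, each at its lowest located minimum at ωB97M-V/def2-TZVP//B3LYP-D3(BJ)/def2-SVP in the gas phase. The blind forecast of 6.0 kcal/mol for the reaction energy in electronic energy between the reactant and the product, each at its lowest located minimum at ωB97M-V/def2-TZVP//B3LYP-D3(BJ)/def2-SVP in the gas phase lies 3.0 kcal/mol over the calculated value. The path has a reaction energy that comes to 1.7 kcal/mol in electronic energy between the minima at the two ends of the path at ωB97M-V/def2-TZVP//B3LYP-D3(BJ)/def2-SVP in the gas phase. The same path carries a reaction energy that comes to 0.0 kcal/mol in electronic energy between the minima at the two ends of the path at B3LYP-D3(BJ)/def2-SVP in the gas phase.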